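`FC(F)(F)[C:5]([CH:3]=[CH2:7])=[O:1].C1CO[CH:2]=[CH:6]C1>>FC(F)(F)[C:5]1=[CH:3][CH2:7][C@H:6]2CCCO[C@H:2]2[O:1]1`

`[CH2:7]=[CH:3][CH:5]=[O:1].C1CO[CH:2]=[CH:6]C1>>C1CO[C@H:2]2[O:1][CH:5]=[CH:3][CH2:7][C@H:6]2C1`

Read from left to right, both reactions drawn here are of one class: each is a hetero-Diels-Alder reaction of a heterodiene with an alkene.

The single change between the two structures is the group on C3: the trifluoroacetyl member carries a trifluoroacetyl group there, the formyl member a formyl group. In each member the heterodiene is the chain of four atoms O1, C5, C3 and C7, with a double bond between O1 and C5 and another between C3 and C7. The two groups differ at C5, which bears a trifluoromethyl group in the trifluoroacetyl member and a hydrogen in the formyl member. That substituent therefore sits on an inner atom of the heterodiene, one that makes no new bond to the alkene and stands next to O1, which does. The alkene is the same in both: a six-membered ring of five carbons and one oxygen, with a double bond between C2 and C6 and the ring oxygen on C2. In both reactions two bonds form: C7-C6 forms and O1-C2 forms. C7-C3 drops to a single bond, C5-O1 drops to a single bond, C6-C2 drops to a single bond, and C3-C5 rises to a double bond. Each product has a new six-membered ring of O1, C5, C3, C7, C6 and C2, fused to the original ring along the bond between C6 and C2. C2 now carries two oxygens, and C5 keeps its trifluoromethyl group or its hydrogen.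

Which barrier is the lower is said only for gaps over 1.0 kcal/mol; the geometries come from the gas phase for both media; every barrier below is an electronic energy at B3LYP-D3(BJ)/def2-SVP; the zero of both barriers is the separated molecules. The trifluoroacetyl member's barrier stands at 9.6 kcal/mol and the formyl member's at 17.0 kcal/mol in the gas phase; the trifluoroacetyl member's is the lower by 7.4 kcal/mol. The barriers in a conductor-like polarizable continuum model of toluene are 8.6 kcal/mol for the trifluoroacetyl member and 16.7 kcal/mol for the formyl member; the gap is 8.1 kcal/mol, and the lower barrier is the trifluoroacetyl member's. The barriers move by -1.0 kcal/mol for the trifluoroacetyl member and by -0.3 kcal/mol for the formyl member between the gas phase and the conductor-like model of toluene; the gap between the two, counted as the formyl member's barrier less the trifluoroacetyl member's, changes from +7.4 kcal/mol to +8.1 kcal/mol, by 0.7 kcal/mol. Over 110 counted pairs, made of 138 reactions of this class, the sizes of the moves have these medians: 0.5 kcal/mol for a barrier, 0.2 kcal/mol for a gap; for eight of ten gaps the move is 0.6 kcal/mol or less; of the 65 pairs whose gap is called in the gas phase, the order in the conductor-like model of toluene is the same in 63, the reverse in none and too close to call in 2; the count takes in this pair too. When a further pair of the class is taken up, what the gap is in the gas phase serves as the estimate in the conductor-like model of toluene, and eight of ten stay within 0.6 kcal/mol of that; a barrier by itself moves by 0.5 kcal/mol in the median, at least twice as far as a gap (0.2 kcal/mol); the 0.6 kcal/mol comes from the spread of the gaps' moves and says nothing of the error of the continuum model. This pair's own move of the gap, 0.7 kcal/mol, lies beyond the 0.6 kcal/mol that covers eight cases of ten; and the order stands: the lower barrier is the trifluoroacetyl member's in the gas phase and in the conductor-like model of toluene.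

How often such an estimate holds was counted on some computed cases of the class; for further cases it may hold less often.

Outside that comparison, on the same geometries, the more reliable ωB97M-V/def2-TZVP gives gas-phase barriers of 17.1 kcal/mol for the trifluoroacetyl member and 23.7 kcal/mol for the formyl member.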